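I start with what the forecaster had in front of it. It saw the structures, the bonds that change, the level, the medium and the question. It saw no number of the calculation.

Here is the step as drawn: `COC(=O)[c:8]1o[cH:7][cH:1][cH:3]1.FC[CH:4]=[O:6]>>COC(=O)[C@:8]12O[C@H:7]([CH:1]=[CH:3]1)[O:6][C@@H:4]2CF`. As drawn, from left to right, this step is a hetero-Diels-Alder reaction of a diene with a heterodienophile. Partner A is `COC(=O)[c:8]1[cH:3][cH:1][cH:7]o1`, which bears C1, C3, C7 and C8, and partner B is `[O:6]=[CH:4]CF`, which bears C4 and O6.

I read the drawing myself. Partner A is a five-membered ring with one oxygen. C8 and C7 are the two ring carbons joined to that oxygen. C3 is joined to C8, and C1 is joined to C7. The ester group stands on C8. C4 is the carbonyl carbon of partner B, O6 is its oxygen, and the fluoromethyl group stands on C4. Two bonds form: C8-C4 and C7-O6. C4-O6 drops to a single bond. C8-C3 drops to a single bond, and so does C1-C7. C3-C1 rises to a double bond.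

Now the forecaster's reasoning. The forecaster reasoned that the ring would give up its special stabilisation in this step. The forecaster argued that the ester group on C8 would make partner A a weak diene. The forecaster judged the aldehyde to be only modestly activated by the fluoromethyl group. The forecaster thought that bringing two molecules together would add an entropic cost. The forecaster inferred a single figure for the free-energy barrier from these costs.

The lengths came next. The forecaster reasoned that C4 would be the electrophilic end of the carbonyl. It expected C8-C4 to be the shorter forming bond. It expected the polar C7-O6 to sit longer. The forecaster pictured both bonds still beyond their final lengths yet clearly engaged. The forecaster concluded that the transition state would be central.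

I open the calculation and commit to the geometry. Along the path the bonds change in one stage.

The new carbon-carbon bond is my next stop. The optimised structure has C8-C4 at 1.89 Å at the transition state. The forecast of 2.10 Å for C8-C4 came out 0.21 Å too long. The path ends with C8-C4 at 1.58 Å at the product end of the path.

I move to the new carbon-oxygen bond. The structure carries C7-O6 at 1.91 Å at the transition state. The forecast of 2.20 Å for C7-O6 came out 0.29 Å too long. I note C7-O6 at 1.46 Å at the product end of the path.

Next I want the bonds themselves. Bond orders are Wiberg bond orders in the IAO basis and charges are IAO charges, at B3LYP-D3(BJ)/def2-SVP. The bond order of C8-C4 at the transition state, 0.56, is larger than that of C7-O6, 0.43. Within the ring I find C3-C1 with a bond order of 1.65 at the transition state, C8-C3 with a bond order of 1.16 and C1-C7 with a bond order of 1.19. The carbonyl keeps C4-O6 with a bond order of 1.32.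

How far have the new bonds come? C8-C4 has covered 62% of the way to its product bond order. C7-O6 has covered 47% of the way to its product bond order. The two forming bonds have made 55% of their change in bond order on average. The blind forecast that the transition state would be central holds: the transition state is central.

Charge is a quick check. Partner A has given up 0.25 e of charge at the transition state, and partner B has taken up 0.25 e of charge at the transition state.

Now I need energies. The setting, unless another is named: free energy (low modes after Grimme, 1 M), ωB97X-D/def2-TZVP//B3LYP-D3(BJ)/def2-SVP, the gas phase, with a barrier measured from the separated molecules. The path computed for this step runs through the endo saddle point.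

I ask what it costs to bend each partner into shape. The electronic distortion energy of partner B at B3LYP-D3(BJ)/def2-SVP in the gas phase, 18.8 kcal/mol, is smaller than that of partner A, 31.8 kcal/mol. Against that stands an electronic interaction energy of -30.0 kcal/mol between the two distorted partners at the transition state at B3LYP-D3(BJ)/def2-SVP in the gas phase.

I also want the whole step. It carries a 24.2 kcal/mol reaction energy at ωB97X-D/def2-TZVP//B3LYP-D3(BJ)/def2-SVP in the gas phase, in free energy (low modes after Grimme, 1 M), between the separate, relaxed molecules of the two sides.

Only the climb is left. Here the calculation shows a barrier of 20.7 kcal/mol at B3LYP-D3(BJ)/def2-SVP in the gas phase, in electronic energy, above the separated molecules. I try a continuum medium on it. The barrier, counted from the separated molecules, rises by 1.2 kcal/mol on the way from the gas phase into a conductor-like polarizable continuum model of acetonitrile, at B3LYP-D3(BJ)/def2-SVP, in electronic energy. The barrier, counted from the separated molecules, moves by 0.7 kcal/mol on the way from the gas phase into a conductor-like polarizable continuum model of toluene, at B3LYP-D3(BJ)/def2-SVP, in electronic energy: the two values count as about the same.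

I move to free energy and commit to it. With the saddle point and the minima on both sides kept as optimised at B3LYP-D3(BJ)/def2-SVP, the barrier in free energy (low modes after Grimme, 1 M) above the separated molecules in the gas phase comes to 35.0 kcal/mol at B3LYP-D3(BJ)/def2-SVP, 42.1 kcal/mol at B3LYP/6-31G(d), 36.3 kcal/mol at M06-2X/6-311+G(d,p), 36.7 kcal/mol at ωB97M-V/def2-TZVP and 40.8 kcal/mol at ωB97X-D/def2-TZVP. The blind forecast of 33.0 kcal/mol for the barrier in free energy (low modes after Grimme, 1 M) above the separated molecules at ωB97X-D/def2-TZVP//B3LYP-D3(BJ)/def2-SVP in the gas phase came out 7.8 kcal/mol too low.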